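In `C[c:8]1[n:1][n:7](-c2cccc(-c3ccoc3)c2)[c:2](=O)[o:5]1>>C[C:8]#[N+:1][N-:7]c1cccc(-c2ccoc2)c1.O=[C:2]=[O:5]` two bonds have to break, C8-O5 and N7-C2, and no bond has to form. The reactant is one neutral molecule built on a five-membered ring of two nitrogens, two carbons and one oxygen. Going round this ring, C8 is joined to N1, N1 to N7, N7 to C2, C2 to O5, and O5 back to C8. C8 carries a methyl group, and C2 carries a carbonyl oxygen outside the ring. N7 carries a phenyl ring, and the meta position of that phenyl ring holds a furan ring, bound through a carbon beta to the furan oxygen. N1 carries no substituent. Loss of the two bonds cuts the ring at two places and leaves two separate molecules. One is carbon dioxide, made of C2, O5 and the carbonyl oxygen, in which C2-O5 rises to a double bond. The other holds the open chain C8, N1, N7, in which C8-N1 rises to a triple bond, N1 bears a formal positive charge and N7 a formal negative charge.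

The numbers of 33 reactions of our own computing, each, as drawn, a loss of carbon dioxide from a 1,3,4-oxadiazol-2(3H)-one to a nitrile imine, stand together on a card (a summary in numbers, counted over reactions of one class) of this reaction's class; without exception they start from a 1,3,4-oxadiazol-2(3H)-one with a methyl, phenyl or pentafluorophenyl group at position 5 and a carbon-bound group on the nitrogen at position 3. All energies here are electronic, at ωB97M-V/def2-TZVP//B3LYP-D3(BJ)/def2-SVP in the gas phase, and a barrier is measured from the minimum at the reactant end of the path. The barriers on the card centre on a median of 59.2 kcal/mol and, for eight of ten, stay between 57.3 kcal/mol and 60.1 kcal/mol. Tried on its own members, each left out in turn, the median of the others misses the calculated barrier by 0.9 kcal/mol on the mean; 88% of these estimates lie within two kcal/mol. The estimate for this reaction is 59.1 kcal/mol: the median of the members beside it. For this reaction the calculation gives a barrier of 59.5 kcal/mol. Held against the range that eight in ten of the card's barriers fill, this barrier lies inside it. At 0.4 kcal/mol too low, the estimate's miss is smaller than the card's mean error of 0.9 kcal/mol. At the saddle point, eight of ten of the card's reactions show C8-O5 at 2.27 Å to 2.46 Å; estimate 2.30 Å, calculation 2.31 Å; eight of ten of the card's reactions show N7-C2 at 1.66 Å to 1.78 Å; estimate 1.76 Å, calculation 1.76 Å.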